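Question: how high is the barrier, and what does the transition state look like, when `[O-:4][N+:6]#[C:8]C(F)(F)F` and `CN(C)/[CH:3]=[CH:1]/C=O` join to give `CN(C)[C@@H]1C(C(F)(F)F)=NO[C@H]1C=O`?

The forecaster could see the drawn structures, the bonds that change, and the level and medium of the calculation; it could see no computed energy, length or bond order. The drawings say this. Partner A is `[O-:4][N+:6]#[C:8]C(F)(F)F`, which bears O4, N6 and C8, and partner B is `CN(C)/[CH:3]=[CH:1]/C=O`, which bears C1 and C3. C8 carries the trifluoromethyl group. C3 carries the dimethylamino group and C1 carries the aldehyde group. C8-C3 forms and O4-C1 forms, so a ring of five atoms closes in the product, made of C1, C3, C8, N6 and O4. The labelled reaction is `FC(F)(F)[C:8]#[N+:6][O-:4].CN(C)/[CH:3]=[CH:1]/C=O>>CN(C)[C@@H:3]1[C:8](C(F)(F)F)=[N:6][O:4][C@H:1]1C=O`.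

The forecaster reasoned that the trifluoromethyl group would make C8 electrophilic and the whole three-atom unit a good acceptor. It reasoned that the amino group would push density onto C1, and that the aldehyde would drain it from there. To the forecaster the natural pairing would join C8 to C1 and the oxygen to C3. The forecaster judged the path asked about to be the reverse pairing, so it expected the benefit of donor-acceptor matching to be lost. The barrier should then lie above that of the matched orientation, the forecaster thought, yet it expected the climb to stay moderate because it pictured both molecules as intrinsically reactive. It expected the aldehyde arrangement to add hardly anything to the climb. The forecaster assumed a further cost in free energy from bringing two molecules together. On geometry it expected two forming bonds in fair balance. The carbon-carbon contact should be somewhat the shorter of the two, the forecaster argued, since it thought the carbon end of such a unit generally goes ahead. The forecaster concluded that the transition state would be central between the reactants and the ring product.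

Now the calculation, beginning with geometry. At the saddle point the reacting atoms form a ring of five atoms, with the aldehyde carbonyl group s-cis to the reacting C1-C3 double bond, and the path has a single stage. The optimised structure has C8-C3 measuring 2.10 Å at the transition state, against C8-C3 measuring 1.53 Å at the product end of the path. On this carbon-carbon distance, the blind forecast of 2.20 Å for C8-C3 at the transition state was 0.10 Å too long, which counts as a hit. The other new contact appears as O4-C1 measuring 2.29 Å, to be set beside O4-C1 measuring 1.44 Å at the product end of the path. The blind forecast of 2.30 Å for O4-C1 at the transition state was 0.01 Å too long, which counts as a hit. The motion across the saddle point has a single imaginary frequency of 382i cm-1.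

How far have the bonds come? A word on definitions: bond orders are Wiberg bond orders in the IAO basis and charges are IAO charges, at B3LYP-D3(BJ)/def2-SVP. The analysis finds that C8-C3 stands at 38% of its change in bond order at the transition state, and that O4-C1 stands at 26% of its change in bond order. In the mean, the two forming bonds have made 32% of their change in bond order on average, with a synchronicity of 0.81 at the transition state. As for the place of the saddle point on the path, the blind forecast that the transition state would be central does not hold: this is an early transition state.

Charge moves between the two molecules as well: partner A has taken up 0.14 e of charge at the transition state.

What does the climb cost? The convention comes before the energies: energies are given in free energy (low modes after Grimme, 1 atm) at ωB97M-V/def2-TZVP//B3LYP-D3(BJ)/def2-SVP in the gas phase, unless something else is named, and a barrier is counted from the separated molecules. Splitting the electronic part of the climb, the calculation charges 27.1 kcal/mol of electronic energy to distort partner A into its transition-state shape at B3LYP-D3(BJ)/def2-SVP in the gas phase. For the other molecule it is 8.7 kcal/mol of electronic energy to distort partner B into its transition-state shape at B3LYP-D3(BJ)/def2-SVP in the gas phase. Against these stands an electronic interaction energy of -25.0 kcal/mol between the two distorted partners at the transition state at B3LYP-D3(BJ)/def2-SVP in the gas phase. The ring closure as a whole has a reaction energy in free energy (low modes after Grimme, 1 atm) between the separate, relaxed molecules of the two sides at ωB97M-V/def2-TZVP//B3LYP-D3(BJ)/def2-SVP in the gas phase that comes to -22.7 kcal/mol. In purely electronic terms the computed structure lies at a barrier of 10.9 kcal/mol in electronic energy above the separated molecules at B3LYP-D3(BJ)/def2-SVP in the gas phase. The quantity asked for is a barrier of 31.3 kcal/mol in free energy (low modes after Grimme, 1 atm) above the separated molecules at ωB97M-V/def2-TZVP//B3LYP-D3(BJ)/def2-SVP in the gas phase. Regarding that height, the blind forecast of 17.5 kcal/mol for the barrier in free energy (low modes after Grimme, 1 atm) above the separated molecules at ωB97M-V/def2-TZVP//B3LYP-D3(BJ)/def2-SVP in the gas phase was 13.8 kcal/mol too low.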